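In `C[N-:7][N+:4]#[C:3]C(F)(F)F` the carbon terminus C3 carries a trifluoromethyl group and the nitrogen terminus N7 carries a methyl group, with N4 between them. In `N#CC[CH:5]=[CH2:8]` the alkene end C8 is an unsubstituted methylene, while C5 bears a cyanomethyl group, which places the cyano group one carbon away from the reacting atoms. In the product `C[N:7]1[N:4]=[C:3](C(F)(F)F)[CH2:8][C@H:5]1CC#N` the bonds C3-C8 and N7-C5 are new bonds, and they close a ring of five atoms.

The forecaster reasoned that the trifluoromethyl group makes the dipole more electrophilic, which should help toward an alkene that has no conjugating group. The forecaster judged that the cyanomethyl group would change the situation only weakly, and that the methyl group on N7 would hinder the approach only slightly. A barrier in the usual range of well-matched cycloadditions was therefore expected. The forecaster argued that two pi bonds are exchanged for two sigma bonds, and that a high-energy dipole becomes a stable ring, so a strongly exothermic step was expected.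

For the energies one convention applies: barriers are counted from the separated molecules; unless something else is named they are given in electronic energy, in the gas phase, at ωB97M-V/def2-TZVP//B3LYP-D3(BJ)/def2-SVP. The saddle point stands at a barrier of 5.6 kcal/mol in electronic energy above the separated molecules at ωB97M-V/def2-TZVP//B3LYP-D3(BJ)/def2-SVP in the gas phase. On the height of the step, the blind forecast of 15.0 kcal/mol for the barrier in electronic energy above the separated molecules at ωB97M-V/def2-TZVP//B3LYP-D3(BJ)/def2-SVP in the gas phase lies 9.4 kcal/mol over the calculated value. The blind forecast of -52.0 kcal/mol for the reaction energy in electronic energy between the separate, relaxed molecules of the two sides at ωB97M-V/def2-TZVP//B3LYP-D3(BJ)/def2-SVP in the gas phase lies 22.5 kcal/mol over the calculated value.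

The same saddle point can be quoted in other kinds of energy. Zero-point energy is the vibrational energy that a molecule keeps even in its lowest vibrational state. For this correction, going from electronic energy to electronic energy with zero-point energy at B3LYP-D3(BJ)/def2-SVP in the gas phase moves the barrier, counted from the separated molecules, by 0.9 kcal/mol, which counts as about the same. With thermal terms added, going from electronic energy to enthalpy at B3LYP-D3(BJ)/def2-SVP in the gas phase moves the barrier, counted from the separated molecules, by 0.5 kcal/mol, which counts as about the same. The next kind in the series gives a barrier of 19.9 kcal/mol in free energy (harmonic, 1 atm) above the separated molecules at ωB97M-V/def2-TZVP//B3LYP-D3(BJ)/def2-SVP in the gas phase. Treating the low modes differently leads to a barrier of 20.3 kcal/mol in free energy (low modes after Grimme, 1 atm) above the separated molecules at ωB97M-V/def2-TZVP//B3LYP-D3(BJ)/def2-SVP in the gas phase. Changing the standard state of the harmonic value yields a barrier of 18.0 kcal/mol in free energy (harmonic, 1 M) above the separated molecules at ωB97M-V/def2-TZVP//B3LYP-D3(BJ)/def2-SVP in the gas phase. With both changes applied, the calculation arrives at a barrier of 18.4 kcal/mol in free energy (low modes after Grimme, 1 M) above the separated molecules at ωB97M-V/def2-TZVP//B3LYP-D3(BJ)/def2-SVP in the gas phase.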